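`O=C[C@@]1(Cl)C[C@@H:9]2[CH:7]=[CH:8][C@H:4]1[C:3](=O)[O:6]2`

Two bonds have to break, C4-C3 and C9-O6, and none between new partners has to be made: `O=C[C@@]1(Cl)C[C@@H:9]2[CH:7]=[CH:8][C@H:4]1[C:3](=O)[O:6]2>>O=[C:3]=[O:6].O=C[C@@]1(Cl)C[CH:9]=[CH:7][CH:8]=[CH:4]1`.

The step drawn here, read from left to right, is a retro-Diels-Alder loss of carbon dioxide from the bicyclic adduct of a 2-pyrone and an alkene.

The reactant is a bicycle in which three bridges, each of two atoms, join the bridgehead carbons C4 and C9, and each bridgehead carries one hydrogen. One bridge is the carbon-carbon double bond between C7 and C8, with one hydrogen on each of these atoms. The second is the lactone unit: C3, which bears the carbonyl oxygen, is bonded to C4 and to the ring oxygen O6, and O6 is bonded to C9. The third bridge is a methylene on C9 and, on C4, a carbon that carries chlorine and an aldehyde group. C3 and O6 leave as carbon dioxide, and O6-C3 rises to a double bond. In the remaining carbon skeleton, C4-C8 rises to a double bond, C7-C9 rises to a double bond, and C8-C7 drops to a single bond. That second product is a six-membered carbon ring, a cyclohexadiene.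

Every barrier is taken from the reactant at its lowest located minimum; one level serves throughout, B3LYP-D3(BJ)/def2-SVP, and the energies are electronic; the geometries are those optimised in the gas phase, and a solvent model enters by single-point energies on them. This step's barrier stands at 28.2 kcal/mol in a conductor-like polarizable continuum model of acetonitrile and at 28.4 kcal/mol in the SMD (solvation model based on density) continuum model of acetonitrile; the shift with the change of model is +0.2 kcal/mol. In the class as counted, 400 steps, the shifts centre on a median of +0.3 kcal/mol, with eight of ten inside +0.1 kcal/mol to +0.4 kcal/mol; this step is one of the counted; it lies within that span. Where a further step of this class comes in, the barrier in the SMD model of acetonitrile is estimated as the one in the conductor-like model of acetonitrile plus 0.3 kcal/mol, plus or minus 0.2 kcal/mol (so far does the span reach from its median); no error of a continuum model is in that margin, only the spread of the shift; with 0.2 kcal/mol of margin on 0.3 kcal/mol, eight cases of ten share the sign of the shift, while its size runs from +0.1 kcal/mol to +0.4 kcal/mol. On the present step 28.2 kcal/mol plus 0.3 kcal/mol comes out at 28.5 kcal/mol, beside 28.4 kcal/mol computed in the SMD model of acetonitrile, and that leaves 0.1 kcal/mol, inside the margin; with nothing added the gap would be 0.2 kcal/mol.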